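Which bonds change between the labelled atoms in `CC[C@:4]1(C(F)(F)F)[CH2:8][C:1](=O)[O:2]1>>CC[C:4](C(F)(F)F)=[CH2:8].O=[C:1]=[O:2]`, and how high is the barrier of this step? An ethyl group and a trifluoromethyl group sit on C4 of the reactant `CC[C@:4]1(C(F)(F)F)[CH2:8][C:1](=O)[O:2]1`, and C4 is its one stereocentre. The ring of this molecule has four atoms, three carbons and one oxygen. As drawn, from left to right, this step is a loss of carbon dioxide from a beta-lactone ([2+2] cycloreversion to an alkene).

In the ring, C4 is bonded to the methylene carbon C8 and to the ring oxygen O2, so with its two groups it carries four different substituents and no hydrogen. C8 bears two hydrogens and links C4 to the carbonyl carbon C1. C1 bears the carbonyl oxygen outside the ring and is also bonded to O2, so C1 and O2 make up the ester group of the ring, and O2 links that group back to C4. The reacting atoms are C4, C8, C1 and O2, the atoms of the ring. The ethyl group and the trifluoromethyl group stay on C4, and the carbonyl oxygen stays on C1.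

Two bonds break: C8-C1 and C4-O2. C8-C4 rises to a double bond in the alkene `CC[C:4](C(F)(F)F)=[CH2:8]`, where C4 bears the ethyl group and the trifluoromethyl group and is no longer a stereocentre, and C8 is a methylene end with its two hydrogens. O2-C1 rises to a double bond in carbon dioxide `O=[C:1]=[O:2]`, where C1 bears two oxygens, each by a double bond.

Gas phase, electronic energies, barriers from the reactant at its lowest located minimum; the geometries come from B3LYP-D3(BJ)/def2-SVP. The barrier of this step: 45.6 kcal/mol at M06-2X/def2-TZVP; 44.6 kcal/mol at ωB97M-V/def2-TZVP; the move, -1.0 kcal/mol. For that change the class's median is -0.6 kcal/mol over 167 steps computed alike; eight of ten lie between -1.2 kcal/mol and 0.0 kcal/mol; this step lies inside that span. A next step of this class computed alike: its barrier at M06-2X/def2-TZVP plus the class's median, give or take 0.6 kcal/mol, is what to expect at ωB97M-V/def2-TZVP: it held in eight of ten or more of these steps. For this step the sum is 45.0 kcal/mol and the barrier at ωB97M-V/def2-TZVP 44.6 kcal/mol: 0.4 kcal/mol apart, within the allowance; taken as it is, the barrier at M06-2X/def2-TZVP misses that at ωB97M-V/def2-TZVP by 1.0 kcal/mol; this step is one of the 167 steps counted.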